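`C/[CH:3]=[CH:1]/[C:8](C)(C)[O:6][C:5](C(F)(F)F)=[NH:7]`

Start with what sits where. C8 carries two methyl groups and is bonded to O6. C3 carries one methyl group and sits at the far end of the double bond to C1. C5 lies between O6 and N7 and carries the trifluoromethyl group. As drawn: `C/[CH:3]=[CH:1]/[C:8](C)(C)[O:6][C:5](C(F)(F)F)=[NH:7]>>C[C@@H:3]([CH:1]=[C:8](C)C)[NH:7][C:5](C(F)(F)F)=[O:6]`.

The step drawn here, read from left to right, is a [3,3]-sigmatropic rearrangement of an allylic imidate to an amide (the Overman type).

Reading the two sides: N7-C3 forms and O6-C8 breaks, C5-O6 rises to a double bond, N7-C5 drops to a single bond, C8-C1 rises to a double bond, and C1-C3 drops to a single bond. At the saddle point the reacting atoms form a ring of six atoms, a chair.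

What would one guess from this? The forecaster reasoned that the two methyl groups should weaken the bond breaking at the tertiary centre C8. It reasoned that they would also stabilise positive charge building up there. The forecaster thought the trifluoromethyl group would make N7 a weaker nucleophile and slightly raise the barrier. On balance it expected a barrier somewhat below those of simpler allylic imidates.

For the overall energy, the forecaster reasoned that swapping a carbon-nitrogen double bond and a carbon-oxygen single bond for a carbon-oxygen double bond and a carbon-nitrogen single bond should be the main driving force. It mistakenly expected the trifluoromethyl group to make the new carbonyl very stable, when in fact this electron-withdrawing group destabilises an adjacent carbonyl. It also expected the move from a disubstituted to a trisubstituted alkene to add a little. Losing the tertiary ether should cost little in its view. The forecaster concluded that the step would be clearly downhill.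

Now the climb itself. Here the level is ωB97M-V/def2-TZVP//B3LYP-D3(BJ)/def2-SVP in the gas phase, energies are told in electronic energy and a barrier is measured from the reactant at its lowest located minimum, save where something else is named. The calculation gives a 30.0 kcal/mol barrier at ωB97M-V/def2-TZVP//B3LYP-D3(BJ)/def2-SVP in the gas phase, in electronic energy, above the reactant at its lowest located minimum. The blind forecast of 24.0 kcal/mol for the barrier in electronic energy above the reactant at its lowest located minimum at ωB97M-V/def2-TZVP//B3LYP-D3(BJ)/def2-SVP in the gas phase turned out 6.0 kcal/mol too low.

The start of the count is a choice, and the calculation also holds a 29.9 kcal/mol barrier at ωB97M-V/def2-TZVP//B3LYP-D3(BJ)/def2-SVP in the gas phase, in electronic energy, above the minimum at the reactant end of the path.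

Next, the level, keeping the geometries fixed: on the geometries optimised at B3LYP-D3(BJ)/def2-SVP, the saddle point's and those of the minima on both sides, the barrier in electronic energy above the reactant at its lowest located minimum in the gas phase comes to 24.9 kcal/mol at B3LYP-D3(BJ)/def2-SVP, 26.8 kcal/mol at B3LYP/6-31G(d), 34.2 kcal/mol at M06-2X/6-31G(d), 28.6 kcal/mol at ωB97X-D/6-311+G(d,p) and 30.0 kcal/mol at ωB97M-V/def2-TZVP. Now each one against the level that made the geometries. One shift: in electronic energy in the gas phase, the change from B3LYP-D3(BJ)/def2-SVP to B3LYP/6-31G(d)//B3LYP-D3(BJ)/def2-SVP raises the barrier, counted from the reactant at its lowest located minimum, by 1.9 kcal/mol. Another: in electronic energy in the gas phase, the change from B3LYP-D3(BJ)/def2-SVP to ωB97X-D/6-311+G(d,p)//B3LYP-D3(BJ)/def2-SVP raises the barrier, counted from the reactant at its lowest located minimum, by 3.7 kcal/mol. And the third: in electronic energy in the gas phase, the change from B3LYP-D3(BJ)/def2-SVP to M06-2X/6-31G(d)//B3LYP-D3(BJ)/def2-SVP raises the barrier, counted from the reactant at its lowest located minimum, by 9.3 kcal/mol.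

Where the step leads is the last question. The path ends at a -14.8 kcal/mol reaction energy at ωB97M-V/def2-TZVP//B3LYP-D3(BJ)/def2-SVP in the gas phase, in electronic energy, between the minima at the two ends of the path. Next comes a -18.0 kcal/mol reaction energy at B3LYP-D3(BJ)/def2-SVP in the gas phase, in electronic energy, between the minima at the two ends of the path. The calculation adds a -17.2 kcal/mol reaction energy at ωB97M-V/def2-TZVP//B3LYP-D3(BJ)/def2-SVP in the gas phase, in electronic energy, between the reactant and the product, each at its lowest located minimum. The blind forecast of -19.0 kcal/mol for the reaction energy in electronic energy between the reactant and the product, each at its lowest located minimum at ωB97M-V/def2-TZVP//B3LYP-D3(BJ)/def2-SVP in the gas phase turned out 1.8 kcal/mol too low, which counts as a hit.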